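Let us put the drawing on the board and read it slowly: `C[BH-:8](C)/[O+:9]=[CH:6]/C>>C[B:8](C)[O:9][CH2:6]C`. We start on the left side. B8 carries two methyl groups and H8, and it bears a formal negative charge. O9 sits between B8 and C6 with a formal positive charge. C6 is doubly bonded to O9, and it carries one methyl group and a hydrogen of its own. On the right side, the former H8 stands on C6, O9 joins B8 to C6 through single bonds, and no formal charge remains. The new bond is H8-C6, and B8-H8 breaks. C6-O9 drops to a single bond in the same step.

The step drawn here, read from left to right, is a hydride shift from boron to carbon in the Lewis adduct of a borane and a carbonyl compound.

What might we say before any energy is on the board? The forecaster reasoned that H8 would be strongly hydridic. It reasoned that C6 would be an electrophile already activated by coordination to boron. The forecaster thought that the methyl groups on B8 and on C6 would roughly cancel. The forecaster judged that the constrained geometry of the shift would cost something. It concluded that the electronic match would outweigh that cost. Looking further along, the forecaster reasoned that a new carbon-hydrogen bond and a strong boron-oxygen bond would replace a boron-hydrogen bond and a weakened carbonyl pi bond. The forecaster argued that a neutral product would lie beneath a reactant with separated charges. It expected the step to run downhill.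

Now we agree on our terms: the level is ωB97M-V/def2-TZVP//B3LYP-D3(BJ)/def2-SVP in the gas phase and the energies are given in electronic energy, unless something else is named; a barrier is counted from the reactant at its lowest located minimum. How high is the climb? The calculation arrives at a barrier in electronic energy above the reactant at its lowest located minimum at ωB97M-V/def2-TZVP//B3LYP-D3(BJ)/def2-SVP in the gas phase that comes to 12.1 kcal/mol.

The blind forecast of 8.0 kcal/mol for the barrier in electronic energy above the reactant at its lowest located minimum at ωB97M-V/def2-TZVP//B3LYP-D3(BJ)/def2-SVP in the gas phase was 4.1 kcal/mol too low.

We can also start the count at another place, and the path itself offers a barrier in electronic energy above the minimum at the reactant end of the path at ωB97M-V/def2-TZVP//B3LYP-D3(BJ)/def2-SVP in the gas phase that comes to 9.9 kcal/mol.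

Next we keep the same geometries and vary the method, and the barrier in electronic energy above the reactant at its lowest located minimum in the gas phase, always with the saddle point and the minima on both sides as optimised at B3LYP-D3(BJ)/def2-SVP, comes to 12.8 kcal/mol at B3LYP-D3(BJ)/def2-SVP, 12.1 kcal/mol at M06-2X/6-311+G(d,p), 12.9 kcal/mol at M06-2X/6-31G(d), 12.0 kcal/mol at M06-2X/def2-TZVP and 12.1 kcal/mol at ωB97M-V/def2-TZVP. Let us take the shifts in turn. To begin, going from B3LYP-D3(BJ)/def2-SVP to M06-2X/6-31G(d)//B3LYP-D3(BJ)/def2-SVP, in electronic energy in the gas phase, moves the barrier, counted from the reactant at its lowest located minimum, by 0.1 kcal/mol, which counts as about the same. With a second basis set, going from B3LYP-D3(BJ)/def2-SVP to M06-2X/6-311+G(d,p)//B3LYP-D3(BJ)/def2-SVP, in electronic energy in the gas phase, moves the barrier, counted from the reactant at its lowest located minimum, by 0.7 kcal/mol, which counts as about the same. With a third, going from B3LYP-D3(BJ)/def2-SVP to M06-2X/def2-TZVP//B3LYP-D3(BJ)/def2-SVP, in electronic energy in the gas phase, moves the barrier, counted from the reactant at its lowest located minimum, by 0.8 kcal/mol, which counts as about the same.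

Last comes a surrounding continuum. For our first solvent, going from the gas phase to a conductor-like polarizable continuum model of toluene at B3LYP-D3(BJ)/def2-SVP, in electronic energy, raises the barrier, counted from the reactant at its lowest located minimum, by 1.7 kcal/mol. Beside that, going from the gas phase to the SMD (solvation model based on density) continuum model of toluene at B3LYP-D3(BJ)/def2-SVP, in electronic energy, raises the barrier, counted from the reactant at its lowest located minimum, by 1.7 kcal/mol. We then turn to a second solvent, where going from the gas phase to a conductor-like polarizable continuum model of acetonitrile at B3LYP-D3(BJ)/def2-SVP, in electronic energy, raises the barrier, counted from the reactant at its lowest located minimum, by 3.0 kcal/mol. Alongside it, going from the gas phase to the SMD (solvation model based on density) continuum model of acetonitrile at B3LYP-D3(BJ)/def2-SVP, in electronic energy, raises the barrier, counted from the reactant at its lowest located minimum, by 3.6 kcal/mol.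

Where does the step lead? The path ends with a reaction energy of -46.5 kcal/mol in electronic energy between the minima at the two ends of the path at ωB97M-V/def2-TZVP//B3LYP-D3(BJ)/def2-SVP in the gas phase. The calculation also gives a reaction energy of -46.3 kcal/mol in electronic energy between the minima at the two ends of the path at B3LYP-D3(BJ)/def2-SVP in the gas phase. We finally write down a reaction energy of -44.3 kcal/mol in electronic energy between the separate, relaxed molecules of the two sides at ωB97M-V/def2-TZVP//B3LYP-D3(BJ)/def2-SVP in the gas phase.

The blind forecast of -28.0 kcal/mol for the reaction energy in electronic energy between the separate, relaxed molecules of the two sides at ωB97M-V/def2-TZVP//B3LYP-D3(BJ)/def2-SVP in the gas phase was 16.3 kcal/mol too high.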